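Let us start with what the drawing of `C[C:5](=O)[C:2](C)(C)/[CH:6]=[CH:1]\C` tells us. C2 is a quaternary carbon: it carries two methyl groups, the acetyl carbon C5 and the alkene carbon C6. C5 is the carbonyl carbon and bears its own methyl group. C6 is doubly bonded to C1, and C1 carries a methyl group and a hydrogen. In the product `C[C:5](=O)[CH:1](C)[CH:6]=[C:2](C)C` the acetyl group sits on C1, and the double bond lies between C6 and C2, whose two methyl groups now stand on an alkene carbon.

So the acetyl group moves across the three-carbon unit from one end to the other. C2-C5 breaks and C5-C1 forms. C2-C6 rises to a double bond, and C6-C1 drops to a single bond. At the saddle point the reacting atoms C5, C2, C6 and C1 form a ring of four atoms. The saddle point and the minima on both sides of it were optimised at B3LYP-D3(BJ)/def2-SVP, and the other levels are single points on those structures.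

Two questions are open for us. How high is the barrier for this acetyl shift, and what does each of the levels make of it? We need a convention here: unless something else is named, an energy here is an electronic energy at B3LYP-D3(BJ)/def2-SVP in the gas phase, and a barrier is counted from the minimum at the reactant end of the path.

For the barriers, keeping the structures of the saddle point and of the minima on both sides as B3LYP-D3(BJ)/def2-SVP gave them, the barrier in electronic energy above the minimum at the reactant end of the path in the gas phase is 57.8 kcal/mol at B3LYP-D3(BJ)/def2-SVP, 58.0 kcal/mol at B3LYP/def2-SVP and 63.4 kcal/mol at ωB97M-V/def2-TZVP.

Next we ask what lies between the two ends of the path. At the level of the geometries we get a reaction energy of -3.3 kcal/mol in electronic energy between the minima at the two ends of the path at B3LYP-D3(BJ)/def2-SVP in the gas phase. Leaving out the dispersion term, we have a reaction energy of -4.3 kcal/mol in electronic energy between the minima at the two ends of the path at B3LYP/def2-SVP//B3LYP-D3(BJ)/def2-SVP in the gas phase. The third level yields a reaction energy of -2.6 kcal/mol in electronic energy between the minima at the two ends of the path at ωB97M-V/def2-TZVP//B3LYP-D3(BJ)/def2-SVP in the gas phase.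

Now the shifts in the barrier, in the same order of levels. For the dispersion term, at B3LYP-D3(BJ)/def2-SVP, in electronic energy, the D3(BJ) dispersion term moves the barrier, counted from the minimum at the reactant end of the path, by 0.2 kcal/mol, which counts as about the same. And for the third level, set against B3LYP-D3(BJ)/def2-SVP, ωB97M-V/def2-TZVP//B3LYP-D3(BJ)/def2-SVP raises the barrier, counted from the minimum at the reactant end of the path, by 5.6 kcal/mol, both in electronic energy in the gas phase.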